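The formate ester `CCC[CH2:9][CH2:8][O:6][CH:3]=[O:1]` has its ester oxygen O6 between the formyl carbon C3 and the methylene carbon C8. Next to C8 stands C9, which bears the propyl chain and the hydrogen H9. C3 carries one hydrogen and the carbonyl oxygen O1. The labelled reaction is `CCC[CH2:9][CH2:8][O:6][CH:3]=[O:1]>>CCC[CH:9]=[CH2:8].[O:6]=[CH:3][OH:1]`. As drawn, from left to right, this step is an ester pyrolysis (syn elimination of an acid from a carboxylic or carbonic ester). H9 passes from C9 to O1, so the H9-C9 bond breaks and the H9-O1 bond forms, while the C8-O6 bond breaks. C9-C8 gains double-bond character, O6-C3 rises to a double bond and C3-O1 drops to a single bond. The reacting atoms O1, C3, O6, C8, C9 and H9 form a ring of six atoms at the transition state.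

The forecaster reasoned that the primary carbon C8 would give poor support to positive charge building there. It thought the propyl chain on C9 would help only slightly. The forecaster judged that the primary carbon would push the barrier up. The forecaster reasoned that the step would be uphill in electronic energy because a carbon-oxygen single bond and a carbon-hydrogen bond would be traded for a carbon-carbon pi bond and an oxygen-hydrogen bond.

Unless something else is named, an energy here is an electronic energy at ωB97M-V/def2-TZVP on geometries from B3LYP-D3(BJ)/def2-SVP in the gas phase, and a barrier is counted from the reactant at its lowest located minimum. The calculation arrives at a barrier in electronic energy above the reactant at its lowest located minimum at ωB97M-V/def2-TZVP//B3LYP-D3(BJ)/def2-SVP in the gas phase that comes to 53.3 kcal/mol. The blind forecast of 43.0 kcal/mol for the barrier in electronic energy above the reactant at its lowest located minimum at ωB97M-V/def2-TZVP//B3LYP-D3(BJ)/def2-SVP in the gas phase lies 10.3 kcal/mol under the calculated value. The same saddle point can be taken through other levels. Side by side, the barrier in electronic energy above the reactant at its lowest located minimum in the gas phase, always with the saddle point and the minima on both sides as optimised at B3LYP-D3(BJ)/def2-SVP, comes to 49.2 kcal/mol at B3LYP-D3(BJ)/def2-SVP, 48.4 kcal/mol at B3LYP-D3(BJ)/def2-TZVP, 59.1 kcal/mol at M06-2X/6-31G(d), 51.4 kcal/mol at PBE0-D3(BJ)/def2-SVP and 53.3 kcal/mol at ωB97M-V/def2-TZVP. Each shift now starts from the level of the geometries. Going from B3LYP-D3(BJ)/def2-SVP to B3LYP-D3(BJ)/def2-TZVP//B3LYP-D3(BJ)/def2-SVP, in electronic energy in the gas phase, moves the barrier, counted from the reactant at its lowest located minimum, by 0.8 kcal/mol, which counts as about the same. Going from B3LYP-D3(BJ)/def2-SVP to PBE0-D3(BJ)/def2-SVP//B3LYP-D3(BJ)/def2-SVP, in electronic energy in the gas phase, raises the barrier, counted from the reactant at its lowest located minimum, by 2.2 kcal/mol. Going from B3LYP-D3(BJ)/def2-SVP to M06-2X/6-31G(d)//B3LYP-D3(BJ)/def2-SVP, in electronic energy in the gas phase, raises the barrier, counted from the reactant at its lowest located minimum, by 9.9 kcal/mol. The continuum models of the two solvents come last. Going from the gas phase to a conductor-like polarizable continuum model of acetonitrile at B3LYP-D3(BJ)/def2-SVP, in electronic energy, moves the barrier, counted from the reactant at its lowest located minimum, by 0.5 kcal/mol, which counts as about the same, and going from the gas phase to the SMD (solvation model based on density) continuum model of acetonitrile at B3LYP-D3(BJ)/def2-SVP, in electronic energy, moves the barrier, counted from the reactant at its lowest located minimum, by 0.2 kcal/mol, which counts as about the same. Going from the gas phase to a conductor-like polarizable continuum model of toluene at B3LYP-D3(BJ)/def2-SVP, in electronic energy, moves the barrier, counted from the reactant at its lowest located minimum, by 0.3 kcal/mol, which counts as about the same, and going from the gas phase to the SMD (solvation model based on density) continuum model of toluene at B3LYP-D3(BJ)/def2-SVP, in electronic energy, moves the barrier, counted from the reactant at its lowest located minimum, by 0.1 kcal/mol, which counts as about the same.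

What remains is where the step leads. The path carries a reaction energy in electronic energy between the minima at the two ends of the path at ωB97M-V/def2-TZVP//B3LYP-D3(BJ)/def2-SVP in the gas phase that comes to 11.3 kcal/mol. Next comes a reaction energy in electronic energy between the minima at the two ends of the path at B3LYP-D3(BJ)/def2-SVP in the gas phase that comes to 11.4 kcal/mol. The calculation also yields a reaction energy in electronic energy between the separate, relaxed molecules of the two sides at ωB97M-V/def2-TZVP//B3LYP-D3(BJ)/def2-SVP in the gas phase that comes to 17.6 kcal/mol. The blind forecast of 12.0 kcal/mol for the reaction energy in electronic energy between the separate, relaxed molecules of the two sides at ωB97M-V/def2-TZVP//B3LYP-D3(BJ)/def2-SVP in the gas phase lies 5.6 kcal/mol under the calculated value.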